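`Fc1ccccc1[C:2]#[N+:1][S-:5].CO[C:9]#[CH:6]`

A fluorophenyl group sits on C2 of the nitrile sulfide `Fc1ccccc1[C:2]#[N+:1][S-:5]`, its fluorine on the ring carbon next to the one bonded to C2. The oxygen of a methoxy group sits on C9 of the alkyne `CO[C:9]#[CH:6]`, whose other alkyne carbon, C6, carries a hydrogen. The reaction as drawn is `Fc1ccccc1[C:2]#[N+:1][S-:5].CO[C:9]#[CH:6]>>CO[c:9]1[s:5][n:1][c:2](-c2ccccc2F)[cH:6]1`. As drawn, from left to right, this step is a 1,3-dipolar cycloaddition of a nitrile sulfide to an alkyne. In the nitrile sulfide, C2 is triply bonded to N1, which carries a formal positive charge, and S5, bonded to N1, carries a formal negative charge. The product `CO[c:9]1[s:5][n:1][c:2](-c2ccccc2F)[cH:6]1` is a neutral isothiazole, and its five-membered ring runs from S5 through N1, C2, C6 and C9 back to S5. New on the product side are two bonds: C2-C6 joins the aryl-bearing carbon of the nitrile sulfide to the hydrogen-bearing carbon of the alkyne, and S5-C9 joins sulfur to the methoxy-bearing carbon. Gone are the triple bonds C2-N1 and C6-C9, each of which appears as a double bond in a Kekulé drawing of the ring. Gone too are the formal charges on N1 and S5. All energies are electronic energies in the gas phase; both levels are run on one set of geometries, from B3LYP-D3(BJ)/def2-SVP; reaction energies are differences between the separate, relaxed molecules of the two sides. This step's reaction energy is -87.2 kcal/mol at B3LYP-D3(BJ)/def2-SVP and -93.8 kcal/mol at ωB97M-V/def2-TZVP: a shift of -6.6 kcal/mol. Over 396 counted steps of this class, the same change of level shifts the reaction energy by -6.5 kcal/mol in the median, by -8.3 kcal/mol to -4.7 kcal/mol in eight of ten; this step, one of those counted, lies inside that span. For a further step in this class, the class's rule gives its reaction energy at ωB97M-V/def2-TZVP as the one at B3LYP-D3(BJ)/def2-SVP less 6.5 kcal/mol; the margin is 1.8 kcal/mol (how far the span above reaches from its median); the margin tells how well the one level can stand in for the other in this class, not how accurate either is. Applied to this step, the rule turns -87.2 kcal/mol into -93.7 kcal/mol (less 6.5 kcal/mol); the calculation at ωB97M-V/def2-TZVP has -93.8 kcal/mol, 0.1 kcal/mol away, inside the margin.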